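The structure to be read is `CC#C[C:11]([NH:5][C@@H:6]1[CH2:2][N:7]([c:1]2[n:9]cnc3[nH]cc(c32)C(N2CC(C2)[O:3]c2ccccc2)=O)[CH2:10][CH2:12][CH2:4]1)=O`. Starting from the methyl end, an alkyne leads to the carbonyl carbon C11, which is bonded to the amide nitrogen N5. N5 carries H5 and is joined to C6, a carbon of the piperidine ring. Followed round from there, the ring is C6-C2-N7-C10-C12-C4, and this is the moving part. Its nitrogen N7 is bonded to C1 of a fused pyrrolopyrimidine, whose pyrrole ring carries a carbonyl group leading to an azetidine with a phenoxy group. The step is a piperidine ring moving out of its chair. In the chair, N5 on C6 is equatorial. OrbMol v2 (a neural network potential) supplied the coordinates and energies.

The forecaster began from the ordinary cost of taking a saturated ring from chair to twist-boat, and judged that N7, with no axial hydrogen and with shorter bonds, eased the torsional price a little. N7 shared its lone pair with the electron-poor pyrimidine carbon C1, and the forecaster reasoned that this flattened centre already resembled the crossing geometry, which lowered the barrier a little. Against that, the carbonyl substituent on the fused ring seemed to crowd the methylenes C2 and C10 and twist the aryl group, and ring distortion had to preserve conjugation, so the effects were taken to cancel with a slight net lowering. The slim amide on C6 was thought to ride along, with some gauche contact to C2 and C4 at little steric cost. In the gas phase, H5 seemed able to lean toward N9 or the aromatic face once the ring folded, stabilising the end form more than the crossing point. The forecaster therefore settled on a barrier near the ordinary figure and an end form somewhat below the usual value.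

The calculation comes next. Barriers count from the starting minimum, as gas-phase electronic energy. This step has a barrier of 6.5 kcal/mol. A single starting conformer underlies the barrier. The twist-boat faces a barrier of 8.4 kcal/mol for the way back. The step ends 1.9 kcal/mol below its start. From the chair the ring passes to a twist-boat. The step ends before the inverted chair, which was left out. Two atoms far apart in the drawing come next: H5 sits on N5, and O3 links the azetidine to the phenyl ring. The group joined through N5-C6 turns as well. H5···O3 is 5.1 Å in the chair, 3.4 Å in the transition state and 2.1 Å in the twist-boat. Two further readings concern N7 and its bond to the fused rings. The angle sum at N7 is about 355° in the chair, 359° in the transition structure and about 350° in the twist-boat. At the saddle point the tilt about N7-C1, counted from flat, comes to about 20°. The potential stands in for ωB97M-V with def2-TZVPD. The forecast can now be held up against these results. The guess for the barrier, 9.8 kcal/mol, turned out 3.3 kcal/mol too high. The guess of 4.8 kcal/mol for the end minus the start proved 6.7 kcal/mol too high.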